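The cyclobutyl member: `[CH:6]#[CH:3].C1CC([S:9][OH:1])C1>>C1CC([S@:9]([CH:3]=[CH2:6])=[O:1])C1`. The 4-(trifluoromethyl)phenyl member: `[CH:6]#[CH:3].FC(F)(F)c1ccc([S:9][OH:1])cc1>>FC(F)(F)c1ccc([S@@:9]([CH:3]=[CH2:6])=[O:1])cc1`.

The two reactions drawn here belong to one class: read from left to right, each is a syn addition of a sulfenic acid to an alkyne over five centres, giving the vinyl sulfoxide.

One change separates the two: the group on S9 is cyclobutyl in the cyclobutyl member and 4-(trifluoromethyl)phenyl in the 4-(trifluoromethyl)phenyl member. Note the two groups: cyclobutyl is a saturated four-membered carbon ring, and the other is a six-membered benzene ring with the trifluoromethyl group para to its point of attachment. Each group is joined directly to S9 through a ring carbon, so the change sits on an atom that gains a bond. Everything else is shared. One partner is acetylene, with C3 and C6 as its two carbons, each carrying a hydrogen. The other is the sulfenic acid, where S9 carries the group and O1, and O1 carries H1. In both members, two bonds form and one breaks: C6-H1 forms, C3-S9 forms, and O1-H1 breaks. H1 therefore ends up on C6. C6-C3 is drawn triple in the alkyne and double in the product. O1 stays on S9, drawn with a double bond in the product. Each product has three things on S9: O1, the original group, and a vinyl group attached through C3, with C6 as its methylene end.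

No lower barrier is named where the two lie within 1.0 kcal/mol; the geometries come from B3LYP-D3(BJ)/def2-SVP for both levels; the zero of both barriers is the separated molecules; electronic energy and the gas phase hold for every barrier here.

The cyclobutyl member comes to a barrier of 13.2 kcal/mol at M06-2X/def2-TZVP, the 4-(trifluoromethyl)phenyl member to one of 14.6 kcal/mol, a gap of 1.4 kcal/mol with the cyclobutyl member as the lower.

The barriers at ωB97M-V/def2-TZVP are 13.2 kcal/mol for the cyclobutyl member and 13.9 kcal/mol for the 4-(trifluoromethyl)phenyl member, a gap of 0.7 kcal/mol: too close to call.

The barriers move by 0.0 kcal/mol for the cyclobutyl member and by -0.7 kcal/mol for the 4-(trifluoromethyl)phenyl member between M06-2X/def2-TZVP and ωB97M-V/def2-TZVP; the gap, the 4-(trifluoromethyl)phenyl member's barrier less the cyclobutyl member's, goes from +1.4 kcal/mol to +0.7 kcal/mol: a move of 0.7 kcal/mol.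

Across 217 counted pairs of 172 reactions in this class, barriers move by 0.7 kcal/mol in the median, gaps by 0.2 kcal/mol, each taken without its sign; in eight of ten pairs the gap moves by 0.4 kcal/mol at most; of the 104 pairs whose gap is called at M06-2X/def2-TZVP, the order is kept at ωB97M-V/def2-TZVP by 95, turned round by none and too close to call for 9; this pair is one of those counted.

If a further pair of this class is in question, the gap at M06-2X/def2-TZVP stands for the gap at ωB97M-V/def2-TZVP, give or take 0.4 kcal/mol in eight cases of ten; a barrier by itself moves by 0.7 kcal/mol in the median, at least twice as far as a gap (0.2 kcal/mol); the 0.4 kcal/mol comes from the spread of the gaps' moves and holds nothing of the error of either level.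

This pair's own move of the gap, 0.7 kcal/mol, lies beyond the 0.4 kcal/mol of eight in ten; the pair's order, called at M06-2X/def2-TZVP, comes too close to call at ωB97M-V/def2-TZVP.

How often such an estimate holds was counted on some computed cases of the class; for further cases it may hold less often.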